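`COc1ccc([N+:4]([CH-:1][C:2](C)=[CH2:8])=[CH2:9])cc1`

Question: across five members of one ring closure, how high is the barrier, and which other quantity changes from member to member along with it?

The one position that varies is the group on N4, and five groups are tried there: 4-methoxyphenyl, 4-bromophenyl, 4-methylphenyl, pentafluorophenyl and 4-nitrophenyl. The 4-methoxyphenyl member is drawn here with its reacting atoms labelled: `COc1ccc([N+:4]([CH-:1][C:2](C)=[CH2:8])=[CH2:9])cc1>>COc1ccc([N:4]2[CH:1]=[C:2](C)[CH2:8][CH2:9]2)cc1`. The same labels serve in all five members. In the reactant, C9 is doubly bonded to N4 and C8 is doubly bonded to C2. One new bond forms, C9-C8. N4-C9 drops to a single bond, C2-C8 drops to a single bond, and C1-C2 rises to a double bond. The product, `COc1ccc(N2C=C(C)CC2)cc1`, is drawn with a five-membered ring of one nitrogen and four carbons.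

What differs sits on N4 alone. In every member N4 bears a benzene ring through one ring carbon, and that benzene ring holds none of the atoms that change their bonds. Four members form one group as drawn: 4-methoxyphenyl, 4-bromophenyl, 4-methylphenyl and 4-nitrophenyl each carry a single substituent at the ring position opposite the carbon bound to N4, namely a methoxy group, a bromine, a methyl group or a nitro group. Pentafluorophenyl forms the second group: fluorine occupies all five remaining ring positions, including the two next to that carbon.

How high, then, is the climb to the saddle point in each member? Energies are given in electronic energy at ωB97M-V/def2-TZVP//B3LYP-D3(BJ)/def2-SVP in the gas phase, unless something else is named, and a barrier is counted from the reactant at its lowest located minimum. The barriers come next. In rising order of the barrier in electronic energy above the reactant at its lowest located minimum at ωB97M-V/def2-TZVP//B3LYP-D3(BJ)/def2-SVP in the gas phase: the 4-nitrophenyl member, 7.7 kcal/mol, and the 4-bromophenyl member, 8.1 kcal/mol, and the pentafluorophenyl member, 8.2 kcal/mol, and the 4-methoxyphenyl member, 8.4 kcal/mol, and the 4-methylphenyl member, 8.4 kcal/mol, about the same. Across the series the calculation finds a range of 0.7 kcal/mol between the lowest and the highest value of the barrier in electronic energy above the reactant at its lowest located minimum at ωB97M-V/def2-TZVP//B3LYP-D3(BJ)/def2-SVP in the gas phase in the series.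

Which quantity changes from member to member along with these barriers? The reaction energy comes first. In rising order of the reaction energy in electronic energy between the separate, relaxed molecules of the two sides at ωB97M-V/def2-TZVP//B3LYP-D3(BJ)/def2-SVP in the gas phase: the 4-nitrophenyl member, -54.0 kcal/mol; the pentafluorophenyl member, -51.8 kcal/mol; the 4-bromophenyl member, -50.1 kcal/mol; the 4-methylphenyl member, -48.3 kcal/mol; the 4-methoxyphenyl member, -47.0 kcal/mol.

The next questions concern the saddle point itself. By bond order is meant the Wiberg bond order in the IAO basis, by charge the IAO charge, at B3LYP-D3(BJ)/def2-SVP. Where does the saddle point stand on the path? The transition state is early in all five members. How far has the new bond come there? C9-C8 has covered 31% of the way to its product bond order at the transition state of the 4-methoxyphenyl member, and C9-C8 has covered 31% of the way to its product bond order at the transition state of the 4-methylphenyl member. C9-C8 has covered 30% of the way to its product bond order at the transition state of the 4-bromophenyl member. C9-C8 has covered 29% of the way to its product bond order at the transition state of the 4-nitrophenyl member, and C9-C8 has covered 29% of the way to its product bond order at the transition state of the pentafluorophenyl member.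

What charge do the two carbons of the new bond carry at that point? Take one member from each end of the drawn substituents in the first group, then the second group. The 4-methoxyphenyl ring on N4 goes with a charge of -0.27 e on C9 at the transition state of the 4-methoxyphenyl member and a charge of -0.35 e on C8. The 4-nitrophenyl ring goes with a charge of -0.28 e on C9 at the transition state of the 4-nitrophenyl member and a charge of -0.34 e on C8. The ring with five fluorines goes with a charge of -0.28 e on C9 at the transition state of the pentafluorophenyl member and a charge of -0.34 e on C8.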